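Which bonds change in `C1CC([C@@H:1]2[O:9][O:7][O:8][CH2:6]2)C1>>[O+:8]([O-:7])=[CH2:6].C1CC([CH:1]=[O:9])C1`, and what stands on each side?

On the left, C1 carries a cyclobutyl group and one hydrogen, and C6 is a methylene carbon. The step drawn here, read from left to right, is a cycloreversion of a primary ozonide to a carbonyl oxide and a carbonyl compound.

The reactant `C1CC([C@@H:1]2[O:9][O:7][O:8][CH2:6]2)C1` has a five-membered ring of C1, O9, O7, O8 and C6, with its three oxygens in a row and O7 in the middle. C1 is a stereocentre as drawn. On the right stand two separate molecules. In `[O+:8]([O-:7])=[CH2:6]`, the carbonyl oxide, O8 bears the positive charge and links C6 to O7, which is terminal and bears the negative charge. In `C1CC([CH:1]=[O:9])C1`, the carbonyl compound, C1 is an aldehyde carbon. C6-C1 breaks, and O7-O9 breaks. No pair of atoms that stood unbonded on the left is bonded on the right. C6-O8 rises to a double bond, and O9-C1 rises to a double bond.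

One set of geometries, optimised at B3LYP-D3(BJ)/def2-SVP, serves both levels; electronic energies in the gas phase are used throughout; a reaction energy is the difference between the separate, relaxed molecules of the two sides. This step's reaction energy reads 2.0 kcal/mol at B3LYP/def2-SVP and 6.4 kcal/mol at B3LYP-D3(BJ)/def2-SVP, a shift of +4.4 kcal/mol. Over 31 counted steps of this class, the shift has its median at +4.4 kcal/mol; +3.4 kcal/mol to +5.3 kcal/mol holds eight of ten; among those counted, this step lies inside that span. Given a further step of the class, the estimate of the reaction energy at B3LYP-D3(BJ)/def2-SVP is the value at B3LYP/def2-SVP plus 4.4 kcal/mol, allowing 1.0 kcal/mol, that span's farthest reach from its median; the margin tells how well the one level can stand in for the other in this class, not how accurate either is. On this step 2.0 kcal/mol plus 4.4 kcal/mol gives 6.4 kcal/mol, which is the value computed at B3LYP-D3(BJ)/def2-SVP to the tenth.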